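`COC(OC)/[CH:2]=[CH:8]/[CH2:7][SiH:1](C)C`

Right, what is on the page? Si1 carries a hydrogen and two methyl groups, and it sits on C7, a methylene carbon. C7 is joined to C8, C8 is double-bonded to C2, and C2 carries a carbon with two methoxy groups. The step as drawn is `COC(OC)/[CH:2]=[CH:8]/[CH2:7][SiH:1](C)C>>COC(OC)[C@H:2]([CH:8]=[CH2:7])[SiH:1](C)C`. As drawn, from left to right, this step is a 1,3-silyl shift of an allylsilane.

I read the bonds next. Si1-C2 forms and Si1-C7 breaks. C7-C8 rises to a double bond, and C8-C2 drops to a single bond. So silicon moves from one end of the three-carbon chain to the other. C2 now has four different substituents: a hydrogen, the silicon group, the vinyl group and the carbon with the two methoxy groups.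

What is open? How high is the saddle point between these two ends? From which point do I count it? How far does that number move when I change the method on the same geometries? Does a continuum solvent move it? Where does the step end up?

I need an energy now. The level is ωB97M-V/def2-TZVP//B3LYP-D3(BJ)/def2-SVP in the gas phase and the energies are given in electronic energy, unless something else is named; a barrier is counted from the reactant at its lowest located minimum. For the climb, I take a barrier of 47.3 kcal/mol in electronic energy above the reactant at its lowest located minimum at ωB97M-V/def2-TZVP//B3LYP-D3(BJ)/def2-SVP in the gas phase.

Now the starting point. One molecule goes in, so there is no pair of partners to separate. The minimum at the reactant end of the path is a zero of its own. For that zero, I write down a barrier of 47.3 kcal/mol in electronic energy above the minimum at the reactant end of the path at ωB97M-V/def2-TZVP//B3LYP-D3(BJ)/def2-SVP in the gas phase.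

Next, the method. I keep the geometries fixed and swap only what evaluates the energy. In the calculation, the barrier in electronic energy above the reactant at its lowest located minimum in the gas phase, always with the saddle point and the minima on both sides as optimised at B3LYP-D3(BJ)/def2-SVP, comes to 49.3 kcal/mol at B3LYP-D3(BJ)/def2-SVP, 51.4 kcal/mol at B3LYP/6-31G(d), 48.2 kcal/mol at M06-2X/6-31G(d), 45.1 kcal/mol at PBE0-D3(BJ)/def2-TZVP and 47.3 kcal/mol at ωB97M-V/def2-TZVP. I go through the shifts one at a time, with the geometry's own level as my reference. In electronic energy in the gas phase, the change from B3LYP-D3(BJ)/def2-SVP to B3LYP/6-31G(d)//B3LYP-D3(BJ)/def2-SVP raises the barrier, counted from the reactant at its lowest located minimum, by 2.1 kcal/mol. On to the second shift. In electronic energy in the gas phase, the change from B3LYP-D3(BJ)/def2-SVP to M06-2X/6-31G(d)//B3LYP-D3(BJ)/def2-SVP lowers the barrier, counted from the reactant at its lowest located minimum, by 1.1 kcal/mol. Now the third comparison. In electronic energy in the gas phase, the change from B3LYP-D3(BJ)/def2-SVP to PBE0-D3(BJ)/def2-TZVP//B3LYP-D3(BJ)/def2-SVP lowers the barrier, counted from the reactant at its lowest located minimum, by 4.2 kcal/mol.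

Continuum solvent comes last, with four settings to check. I begin with one model. Going from the gas phase to a conductor-like polarizable continuum model of acetonitrile at B3LYP-D3(BJ)/def2-SVP, in electronic energy, moves the barrier, counted from the reactant at its lowest located minimum, by 0.4 kcal/mol, which counts as about the same. The second model of that solvent is next. Going from the gas phase to the SMD (solvation model based on density) continuum model of acetonitrile at B3LYP-D3(BJ)/def2-SVP, in electronic energy, moves the barrier, counted from the reactant at its lowest located minimum, by 0.1 kcal/mol, which counts as about the same. I switch solvent and repeat the pair. Going from the gas phase to a conductor-like polarizable continuum model of toluene at B3LYP-D3(BJ)/def2-SVP, in electronic energy, moves the barrier, counted from the reactant at its lowest located minimum, by 0.2 kcal/mol, which counts as about the same. Then the other model. Going from the gas phase to the SMD (solvation model based on density) continuum model of toluene at B3LYP-D3(BJ)/def2-SVP, in electronic energy, moves the barrier, counted from the reactant at its lowest located minimum, by 0.2 kcal/mol, which counts as about the same.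

Now, where does the step lead? I note a reaction energy of -0.3 kcal/mol in electronic energy between the minima at the two ends of the path at B3LYP-D3(BJ)/def2-SVP in the gas phase. I end on a reaction energy of -0.2 kcal/mol in electronic energy between the minima at the two ends of the path at ωB97M-V/def2-TZVP//B3LYP-D3(BJ)/def2-SVP in the gas phase.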